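Look at what sits on the atoms that will react. In the azide `COC(=O)[N:2]=[N+:1]=[N-:9]` the chain of three nitrogens runs N2, N1, N9. N2 is the inner end and carries the ester group, a carbonyl with a methoxy group on it, and the carbonyl carbon is bonded straight to N2. N1 in the middle bears the formal plus charge, and N9 at the outer end bears the formal minus charge and has nothing else attached. In the alkene `C/[CH:7]=[CH:6]/CO` the double bond is C6-C7. C7 carries a methyl group and one hydrogen. C6 carries a hydroxymethyl group and one hydrogen, so the oxygen of the alcohol stands one carbon away from C6.

The reaction as drawn is `COC(=O)[N:2]=[N+:1]=[N-:9].C/[CH:7]=[CH:6]/CO>>COC(=O)[N:2]1[N:1]=[N:9][C@@H:7](C)[C@@H:6]1CO`. The step drawn here, read from left to right, is a 1,3-dipolar cycloaddition of an azide to an alkene.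

The drawing pairs the ends this way: N2 goes to C6, the carbon with the hydroxymethyl group, and N9 goes to C7, the carbon with the methyl group. Two bonds form, N2-C6 and N9-C7. In the drawn product the ring has five atoms, N2, N1, N9, C7 and C6, with the ester group still on N2, the methyl group on C7 and the hydroxymethyl group on C6. C6-C7 drops to a single bond, and N2-N1 drops to a single bond too. The formal charges of the azide are gone from the drawn product.

What the drawing leaves open is how much energy the step costs and where along the path its top lies. Unless something else is named, barriers are counted from the complex of the two partners and given in electronic energy, in the gas phase, at B3LYP-D3(BJ)/def2-SVP. Charges are IAO charges and bond orders are Wiberg bond orders in the IAO basis.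

Watch the new bonds N2-C6 and N9-C7: the point at 26% of the stretch of the path in which the bonds change has an electronic energy at B3LYP-D3(BJ)/def2-SVP in the gas phase of 19.2 kcal/mol above the complex of the two partners, with 2.39 Å for N2-C6 (bond order 0.14), 2.32 Å for N9-C7 (0.20).

Where does the transition state lie? The transition state is reached at 39% of the stretch of the path in which the bonds change. Early or late is judged here by the bond orders: on average the two forming bonds have come 30% of their way at the transition state (early under 40%, late over 60%), which makes it early; the place on the way, in per cent of the stretch, is a second measure.

How high is the barrier? The calculation gives a barrier that comes to 20.3 kcal/mol in electronic energy above the complex of the two partners at B3LYP-D3(BJ)/def2-SVP in the gas phase. Beside it stands a barrier that comes to 24.0 kcal/mol in electronic energy above the complex of the two partners at ωB97M-V/def2-TZVP//B3LYP-D3(BJ)/def2-SVP in the gas phase. Along the path the bonds change in one stage.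

Now the same two bonds, N2-C6 and N9-C7, once more: the point at 49% of the stretch of the path in which the bonds change has an electronic energy at B3LYP-D3(BJ)/def2-SVP in the gas phase of 19.6 kcal/mol above the complex of the two partners, with 2.19 Å for N2-C6 (bond order 0.33), 2.01 Å for N9-C7 (0.48).

The path goes on beyond the point at 49% of that stretch: the energy there is still 43.7 kcal/mol above the minimum at the product end of the path. The step has a reaction energy of -24.1 kcal/mol in electronic energy between the minima at the two ends of the path at B3LYP-D3(BJ)/def2-SVP in the gas phase.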